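`C[Si](C)(C)/[CH:6]=[CH:7]\[CH:1]=[CH2:3].C[C:5]#[C:4]C#N>>C[Si](C)(C)[C@@H:6]1[CH:7]=[CH:1][CH2:3][C:4](C#N)=[C:5]1C`

`CO/[CH:6]=[CH:7]\[CH:1]=[CH2:3].C[C:5]#[C:4]C#N>>CO[C@H:6]1[CH:7]=[CH:1][CH2:3][C:4](C#N)=[C:5]1C`

Read from left to right, both reactions drawn here are of one class: each is a Diels-Alder reaction with an alkyne as the dienophile.

The alkyne is the same in the trimethylsilyl member and in the methoxy member: C5 and C4 share a triple bond, C5 carries a methyl group and C4 a cyano group. The diene chain C6, C7, C1, C3 is also common to both, with C3 as its methylene end and C6 as its substituted end. Each reaction forms two bonds, C3-C4 and C6-C5, and these close a six-membered ring of C3, C4, C5, C6, C7 and C1. No bond breaks. C1-C7 rises to a double bond, C3-C1 and C7-C6 each drop to a single bond, and the C4-C5 triple bond becomes a double bond. The one group that differs stands on C6: a trimethylsilyl group, attached through silicon, in the trimethylsilyl member, and a methoxy group, attached through oxygen, in the methoxy member. It therefore sits directly on an atom that gains a new bond. Each product is a ring with two double bonds, in which C3 is a methylene group between C1 and C4, C4 keeps the cyano group, C5 keeps the methyl group, and C6 bears one hydrogen and the varied group.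

Two barriers that lie 1.0 kcal/mol or less apart count as too close to call; the kind of energy and the medium stay the same throughout: electronic energy, in the gas phase; the two barriers have the same kind of zero: the separated molecules; one set of geometries, from B3LYP-D3(BJ)/def2-SVP, serves both levels. The trimethylsilyl member comes to a barrier of 31.3 kcal/mol at B3LYP/def2-SVP, the methoxy member to one of 30.5 kcal/mol; with 0.8 kcal/mol between the two, the barriers are too close to call. At B3LYP-D3(BJ)/def2-SVP the calculation gives 18.3 kcal/mol for the trimethylsilyl member and 20.1 kcal/mol for the methoxy member: the trimethylsilyl member has the lower barrier, by 1.8 kcal/mol. Going from B3LYP/def2-SVP to B3LYP-D3(BJ)/def2-SVP, the barrier of the trimethylsilyl member moves by -13.0 kcal/mol, that of the methoxy member by -10.4 kcal/mol: the gap (the methoxy member's barrier less the trimethylsilyl member's) goes from -0.8 kcal/mol to +1.8 kcal/mol and so moves by 2.6 kcal/mol. Over 215 counted pairs, made of 239 reactions of this class, by size, the median move is 8.9 kcal/mol for a barrier and 0.4 kcal/mol for a gap, and eight gaps of ten move by 1.2 kcal/mol or less; the order that is called at B3LYP/def2-SVP, in 133 pairs, stands at B3LYP-D3(BJ)/def2-SVP in 114, is turned round in none and is too close to call in 19; the class's count takes in this pair too. With a further pair of the class in view, the gap at B3LYP-D3(BJ)/def2-SVP is usually found within 1.2 kcal/mol of the gap at B3LYP/def2-SVP; a barrier by itself moves by 8.9 kcal/mol in the median, at least twice as far as a gap (0.4 kcal/mol); these numbers leave aside how near either level comes to the truth. For this pair the gap's move is 2.6 kcal/mol: beyond the 1.2 kcal/mol that covers eight cases of ten; and an order that cannot be called at B3LYP/def2-SVP is called at B3LYP-D3(BJ)/def2-SVP: the lower barrier is the trimethylsilyl member's.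

How often such an estimate holds was counted on some computed cases of the class; for further cases it may hold less often.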